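How does this dipole add to this ketone, and what does each way of adding come to in energy?

Let us begin with what the two paths share. Both start from the same two molecules. The dipole is `N#CC[C:1]#[N+:2][S-:3]`: a chain of C1, N2 and S3, with the cyanomethyl group on C1, a triple bond drawn between C1 and N2, a formal plus charge on N2 and a formal minus charge on S3. The ketone is `COC[C:6](c1ncco1)=[O:5]`: its carbonyl group joins C6 to O5, and C6 also carries a methoxymethyl group and an oxazole ring. Both ends of the dipole, C1 and S3, need a partner, and the carbonyl group offers two atoms, C6 and O5. Either way two new bonds form and the formal charges vanish from the drawing. Each product, as drawn, holds a five-membered ring. On both paths alike, C1-N2 is drawn triple on one side and double on the other, and C6-O5 drops to a single bond.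

The paths part over who meets whom.

The carbon to dipole carbon path: this way round is one of two ways in which these two partners could add; calculation alone does not settle which way such partners take in an experiment.

Its reaction as drawn is `N#CC[C:1]#[N+:2][S-:3].COC[C:6](c1ncco1)=[O:5]>>COC[C@:6]1(c2ncco2)[C:1](CC#N)=[N:2][S:3][O:5]1`. Here C1-C6 forms and S3-O5 forms, giving `COC[C@@:6]1(c2ncco2)[O:5][S:3][N:2]=[C:1]1CC#N`, with C6 joined directly to C1. The second path, carbon to dipole sulfur, swaps the partners: `N#CC[C:1]#[N+:2][S-:3].COC[C:6](c1ncco1)=[O:5]>>COC[C@:6]1(c2ncco2)[S:3][N:2]=[C:1](CC#N)[O:5]1`. Now C1-O5 forms and S3-C6 forms, giving `COC[C@@:6]1(c2ncco2)[O:5][C:1](CC#N)=[N:2][S:3]1`, where C6 carries both O5 and S3, and C1 stands between O5 and N2.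

Three things are open. How far have the new bonds come at each transition state? How high is each barrier? And what distinguishes the two saddle points?

Follow the carbon to dipole carbon path to its saddle point, which shows 1.99 Å for C1-C6 and 2.41 Å for S3-O5 at the transition state of the carbon to dipole carbon path. For progress along the path we need a scale: bond orders are Wiberg bond orders in the IAO basis, at B3LYP-D3(BJ)/def2-SVP. On that scale, the two forming bonds have made 40% of their change in bond order on average at the transition state of the carbon to dipole carbon path. The same structure has a synchronicity of 0.87 at the transition state of the carbon to dipole carbon path.

Now take the carbon to dipole sulfur path, where the two new bonds are different ones. Its saddle point has 1.98 Å for C1-O5 and 2.56 Å for S3-C6 at the transition state of the carbon to dipole sulfur path. The two forming bonds have made 31% of their change in bond order on average. This structure has a synchronicity of 0.91 at the transition state of the carbon to dipole sulfur path.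

With both saddle points in hand, turn to their heights. The level here is ωB97M-V/def2-TZVP//B3LYP-D3(BJ)/def2-SVP in the gas phase and the kind of energy electronic energy, save where another is named; a barrier is measured from the separated molecules. In the calculation, going from the carbon to dipole carbon path to the carbon to dipole sulfur path lowers the barrier in electronic energy above the separated molecules at ωB97M-V/def2-TZVP//B3LYP-D3(BJ)/def2-SVP in the gas phase by 9.3 kcal/mol, from 9.8 kcal/mol to 0.5 kcal/mol. The carbon to dipole sulfur path is favoured over the carbon to dipole carbon path, of the paths computed.

What tells the two transition states apart? Begin with where each one stands along its own path. The transition state of the carbon to dipole carbon path is central, and the transition state of the carbon to dipole sulfur path is early. Bond progress is the next thing to put side by side: the mean share of their change in bond order that the two forming bonds have made at the transition state of the carbon to dipole sulfur path, 31%, is smaller than that at the transition state of the carbon to dipole carbon path, 40%. And how evenly do the two new bonds share the work at each saddle point? The synchronicity at the transition state of the carbon to dipole carbon path, 0.87, and that at the transition state of the carbon to dipole sulfur path, 0.91, are about the same.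

Then look past the transition states to the two rings. As drawn, one holds a carbon-carbon bond and an oxygen-sulfur bond, the other a carbon-sulfur bond and two carbon-oxygen bonds. What do the two products come to in energy? The calculation has it that the reaction energy in electronic energy between the separate, relaxed molecules of the two sides at ωB97M-V/def2-TZVP//B3LYP-D3(BJ)/def2-SVP in the gas phase on the carbon to dipole carbon path, -34.7 kcal/mol, is higher than that on the carbon to dipole sulfur path, -45.9 kcal/mol. One last pair of barriers completes the comparison: the barrier in electronic energy above the separated molecules at B3LYP-D3(BJ)/def2-SVP in the gas phase on the carbon to dipole sulfur path, -2.8 kcal/mol, is lower than that on the carbon to dipole carbon path, 5.1 kcal/mol.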